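`O[C:9]#[C:5][CH2:7][O:2]O`

Look at the ring in which the bonds change: at the saddle point the reacting atoms O2, C7, C5 and C9 close a ring of four atoms. You can read the step off the structures. The reactant `O[C:9]#[C:5][CH2:7][O:2]O` carries a hydroperoxy group on the methylene carbon C7, which is joined to C5 of a triple bond, and C9 at the other end of that triple bond bears a hydroxy group. The product is `O[C:9](=[C:5]=[CH2:7])[O:2]O`. What has to happen on the way? O2-C9 forms and C7-O2 breaks, so the hydroperoxy group moves from one end of the three-carbon chain to the other. C9-C5 drops to a double bond, and C7-C5 rises to a double bond, which leaves C5 as the middle atom of two double bonds in a row.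

The saddle point and the minima on both sides of it were optimised at B3LYP-D3(BJ)/def2-SVP; the two other levels you will meet are single points on those geometries. Now you need a convention for the energies: what follows is electronic energy at B3LYP-D3(BJ)/def2-SVP in the gas phase wherever nothing else is named, with each barrier counted from the minimum at the reactant end of the path.

Here are the questions to keep open. How high is the barrier of this four-atom shift? And what happens to that number when you keep the geometries and change the level?

Take the shifts before the barriers themselves, one level after the other. Which way does the second level go, and by how much? In this calculation, set against B3LYP-D3(BJ)/def2-SVP, M06-2X/def2-TZVP//B3LYP-D3(BJ)/def2-SVP raises the barrier, counted from the minimum at the reactant end of the path, by 9.6 kcal/mol, both in electronic energy in the gas phase. And the third level? Here, set against B3LYP-D3(BJ)/def2-SVP, ωB97M-V/def2-TZVP//B3LYP-D3(BJ)/def2-SVP raises the barrier, counted from the minimum at the reactant end of the path, by 4.2 kcal/mol, both in electronic energy in the gas phase.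

With the shifts in hand, you can set down the barriers in the same order of levels: on the geometries optimised at B3LYP-D3(BJ)/def2-SVP, the saddle point's and those of the minima on both sides, the barrier in electronic energy above the minimum at the reactant end of the path in the gas phase comes to 52.0 kcal/mol at B3LYP-D3(BJ)/def2-SVP, 61.5 kcal/mol at M06-2X/def2-TZVP and 56.2 kcal/mol at ωB97M-V/def2-TZVP.

What about the two ends of the path? The geometry's own level yields a -13.5 kcal/mol reaction energy in electronic energy between the minima at the two ends of the path at B3LYP-D3(BJ)/def2-SVP in the gas phase. The second level comes out with a -9.1 kcal/mol reaction energy in electronic energy between the minima at the two ends of the path at M06-2X/def2-TZVP//B3LYP-D3(BJ)/def2-SVP in the gas phase. The third level finds a -11.1 kcal/mol reaction energy in electronic energy between the minima at the two ends of the path at ωB97M-V/def2-TZVP//B3LYP-D3(BJ)/def2-SVP in the gas phase.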